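`C/[C:1]([N:3]=[N+:4]=[N-:2])=[N:6]\c1cccc(C#N)c1`

Which bonds have to be made and broken here, and between which atoms: N6 and N2, C1 and N3, N6 and C1? You need the step in front of you for that: `C/[C:1]([N:3]=[N+:4]=[N-:2])=[N:6]\c1cccc(C#N)c1>>C[c:1]1[n:3][n:4][n:2][n:6]1-c1cccc(C#N)c1`. The step drawn here, read from left to right, is an azide-tetrazole ring closure.

Take the left side. What is this molecule? Everything hangs on one carbon, C1. C1 carries three things: a methyl group, the azide group through N3, and a double bond to N6. The azide chain runs N3, N4, N2, with a formal plus charge on the central N4 and a formal minus charge on the terminal N2. N6 stands at the other end of the carbon-nitrogen double bond, and it carries a phenyl ring. That ring bears a cyano group, meta to the ring carbon bonded to N6.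

Now the right side. The product is a tetrazole, a five-membered ring of one carbon and four nitrogens, with no formal charges in it. Trace the ring with your finger: you pass C1, N3, N4, N2 and N6, and you arrive back at C1. The methyl group still sits on C1, the phenyl ring still sits on N6, and the cyano group keeps its place on that phenyl ring.

What is made? N6-N2 forms, and this new bond closes the ring. It joins the terminal nitrogen of the azide to the nitrogen that carries the phenyl ring. What is broken? As drawn, no bond breaks: each atom keeps all its neighbours from the left side and N6 and N2 gain each other. What changes besides is bond order. Write the ring with localised bonds and you see it: N6-C1 and N3-N4, double bonds on the left, drop to single bonds, and C1-N3, a single bond on the left, gains double-bond character.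

And what sits at the reacting atoms? C1 bears the methyl group and N6 bears the phenyl ring with its cyano group. N3, N4 and N2 bear no group at all.

How far a bond has come means the share that it has made of its change in Wiberg bond order between the path's two ends; energies are electronic, at B3LYP-D3(BJ)/def2-SVP, in the gas phase, counted from the minimum at the reactant end of the path. 14.9 kcal/mol up to the saddle point, -9.8 kcal/mol from end to end of the path. The saddle point in numbers: N6-N2 2.14 Å (bond order 0.34). At the saddle point the forming bond has come 26% of its way; its class, 382 steps computed alike, has a median of 36%, with eight of ten from 23% to 39%: this step lies inside that span. Of these steps the half with a reaction energy of +0.9 kcal/mol or under has its saddle points at a median of 25%, the other half at 38%: in this class the bonds have come less far at the saddle points of the steps with the lower reaction energies; this step is of the half with the lower reaction energies. Beside two other classes computed alike, from the most downhill on, each with its median reaction energy and the median of how far the bonds have come at its saddle points: 57 steps of the kind a 1,3-dipolar cycloaddition of an azomethine imine to an alkyne: -58.7 kcal/mol, 24%; 342 steps of the kind a [2+2] cycloaddition of a ketene with a carbonyl compound to a beta-lactone: -30.7 kcal/mol, 34%; this step's own class, 382 steps: +0.9 kcal/mol, 36%. In this step's class the bonds have come within 13 points of the class's median in eight of ten or more of the steps: so much to allow for on a next step of the class; less far the lower that next step's reaction energy. At the more reliable ωB97M-V/def2-TZVP the median reaction energy for this step's class would be about -5 kcal/mol in place of +0.9 kcal/mol, so over half of the steps counted for it are downhill, not uphill.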